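`Clc1ccccc1/[CH:7]=[CH:5]\[CH2:6][N:9]=[N+:3]=[N-:1]`

Start with the bonds you have to make and break, N1-C7 and N9-C6, in this step: `Clc1ccccc1/[CH:7]=[CH:5]\[CH2:6][N:9]=[N+:3]=[N-:1]>>Clc1ccccc1[C@@H:7]([N:1]=[N+:3]=[N-:9])[CH:5]=[CH2:6]`. As drawn, from left to right, this step is a [3,3]-sigmatropic shift of an allylic azide (Winstein rearrangement). What is the molecule on the left? It is an open-chain azide: a chain of three nitrogens, N9, N3 and N1, hangs on the methylene carbon C6 through N9, with the formal plus charge on N3 and the formal minus charge on N1. C6 is joined to C5, and the C5-C7 double bond carries an ortho-chlorophenyl group at C7, cis to C6 as drawn. And the molecule on the right? You have an azide again, now a branched one. C7 bears one hydrogen, the ortho-chlorophenyl group, C5 and N1, and it is a stereocentre. The formal minus charge stands on N9, at the free end of the nitrogen chain. Which bond is new, and which is gone? N1-C7 is the new bond, and N9-C6 is lost. In the carbon chain, C5-C7 drops to a single bond and C6-C5 rises to a double bond. C5 and C6 are now the vinyl group on C7. Reaction energies are differences between the reactant and the product, each at its lowest located minimum; the comparison is of electronic energies in the gas phase; only the level of the energy changes: the geometries are those of B3LYP-D3(BJ)/def2-SVP. For this step the calculation gives a reaction energy of 1.2 kcal/mol at M06-2X/def2-TZVP and of 0.4 kcal/mol at ωB97M-V/def2-TZVP; that is a shift of -0.8 kcal/mol. Among the 108 steps counted for this class, the median shift is -0.7 kcal/mol, with eight of ten between -1.0 kcal/mol and -0.1 kcal/mol; this step is among those counted and lies inside that span. With a further step of this class in hand, take 0.7 kcal/mol off its reaction energy at M06-2X/def2-TZVP to estimate the one at ωB97M-V/def2-TZVP; the margin is 0.6 kcal/mol, as far as that span reaches from the median; the margin tells how well the one level can stand in for the other in this class, not how accurate either is. Applied to this step, the rule turns 1.2 kcal/mol into 0.5 kcal/mol (less 0.7 kcal/mol), where ωB97M-V/def2-TZVP gives 0.4 kcal/mol, 0.1 kcal/mol away, inside the margin.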